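Let us put the starting material on the board: `[H]/N=[C:7](\C)[O:3][N:1]=[C:5](C)C`. We read it from left to right. C7 is an imine carbon that carries a nitrogen with one hydrogen, a methyl group, and the oxygen O3. O3 is joined to N1, and N1 is doubly bonded to C5, which holds two methyl groups. Now the product next to it: `[H]/N=[C:7](\C)[N+:1]([O-:3])=[C:5](C)C`. Here C7 sits on N1 directly, O3 is still on N1 but bonded to nothing else, and the drawing puts a positive formal charge on N1 and a negative one on O3.

What has to happen between the two drawings? C7-N1 forms and C7-O3 breaks. C7 walks from the oxygen to the neighbouring nitrogen while O3 and N1 stay joined, so at the transition state the reacting atoms C7, O3 and N1 form a ring of three atoms. It is one molecule rearranging within itself.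

How high is such a walk? Before we look at our own case, we ask what relatives can tell us, and we have to say who these relatives are. The members of the class share this much: C7-N1 forms, C7-O3 breaks, and C5-N1 changes its bond order, from one reactant molecule, in the RGD1 data set, computed anew at B3LYP-D3(BJ)/def2-SVP. Nothing else is shared by rule. The numbers of the class are counted over the 32 reactions of this class from the RGD1 data set that we have computed anew, each with a path of our own that joins its two ends.

We also have to say what an energy means on this board: unless something else is named, an energy here is an electronic energy at ωB97M-V/def2-TZVP on geometries from B3LYP-D3(BJ)/def2-SVP in the gas phase, and a barrier is counted from the minimum at the reactant end of the path. With that settled, the anchor we take from the relatives is a median barrier of the class of 52.5 kcal/mol in electronic energy above the minimum at the reactant end of the path. That number is a median; it is not this reaction's barrier.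

What does the card say for our molecule when our molecule is kept out of the count? As it turns out, the class card's estimate of 52.6 kcal/mol for the barrier in electronic energy above the minimum at the reactant end of the path at ωB97M-V/def2-TZVP//B3LYP-D3(BJ)/def2-SVP in the gas phase, made without this reaction, came out 0.7 kcal/mol too high. How well does this way of estimating do over the whole set? Counted in the same manner, we get a mean absolute error of 7.2 kcal/mol for the card's own estimate of the barrier in electronic energy (the median of the other members), each member left out in turn, and for 28% of the members the left-out estimate lies within two kcal/mol of the calculated barrier.

Now the case itself. For our rearrangement the saddle point search finds a 51.9 kcal/mol barrier in electronic energy above the minimum at the reactant end of the path at ωB97M-V/def2-TZVP//B3LYP-D3(BJ)/def2-SVP in the gas phase. And where does the product end up? The two ends of the path are separated by a reaction energy of 15.2 kcal/mol in electronic energy between the minima at the two ends of the path at ωB97M-V/def2-TZVP//B3LYP-D3(BJ)/def2-SVP in the gas phase. As for where the saddle point lies on the path, this is a central transition state.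

That leaves the geometry of the small ring. What lengths do the relatives show for the new bond? Across the set we find a 10th-percentile C7-N1 length of 1.55 Å at the transition states of the class, a median C7-N1 length of 1.66 Å and a 90th-percentile C7-N1 length of 1.98 Å. For the bond to nitrogen in our molecule, the class card's estimate of 1.71 Å for C7-N1 at the transition state, made without this reaction, came out 0.10 Å too long. For the bond to oxygen, the class card's estimate of 1.80 Å for C7-O3 at the transition state, made without this reaction, came out 0.14 Å too long. The optimised saddle point of our own reaction has 1.61 Å for C7-N1 and 1.66 Å for C7-O3 at the transition state.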